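Which bonds have to be made and broken in `C[B:8](C)[CH2:1][C:2](c1ccco1)=[O:7]>>C[B:8](C)[O:7][C:2](c1ccco1)=[CH2:1]`?

B8-O7 has to form and B8-C1 has to break. As drawn, from left to right, this step is a 1,3-shift of boron from carbon to oxygen in an alpha-boryl ketone. Let us read the reactant `C[B:8](C)[CH2:1][C:2](c1ccco1)=[O:7]` atom by atom. C2 is the carbonyl carbon of a ketone: it carries O7 by a double bond, and it has two carbon neighbours. One neighbour is C1, a methylene carbon with two hydrogens. The other neighbour belongs to a furan ring, a five-membered ring of four carbons and one oxygen, and C2 is joined to the ring carbon next to the ring oxygen. That ring carries no labels, and none of its bonds stands among the bonds that change. Boron, B8, has three bonds, all to carbon: one to C1 and one to each of two methyl groups. Every atom in the drawing has a formal charge of zero. O7 and B8 share no bond in the reactant. They stand at the two ends of the chain O7, C2, C1, B8, so the new bond joins the ends of a chain of four atoms. Two further bonds lie inside that chain. C1-C2, a single bond in the reactant, rises to a double bond. C2-O7 drops to a single bond. In the product `[CH2:1]=[C:2]([O:7][B:8](C)C)c1ccco1`, what is new is the B8-O7 bond and the C1-C2 double bond: O7 now bears boron, C1 is a terminal methylene carbon, and B8 bears O7 and the two methyl groups.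

Counted from the reactant at its lowest located minimum; in this class one molecule passes through the saddle point; all at B3LYP-D3(BJ)/def2-SVP in the gas phase, the geometries and harmonic frequencies too. Added here is the change in zero-point energy, the energy that a molecule's vibrations keep even at absolute zero. The barrier goes from 10.2 kcal/mol in electronic energy to 10.4 kcal/mol with zero-point energy: by +0.2 kcal/mol. 59 reactions counted for the class: a median correction of -0.8 kcal/mol, four in five between -2.0 kcal/mol and -0.1 kcal/mol. A margin of 1.2 kcal/mol around the electronic barrier less 0.8 kcal/mol took in at least four in five of these reactions: keep it for a further reaction. What the median correction gives here, 9.4 kcal/mol, misses the computed 10.4 kcal/mol by 1.0 kcal/mol: inside the margin.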